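The reactant `COC/[CH:3]=[CH:5]\[O:1][CH2:8][CH:6]=[CH2:9]` is an ether whose oxygen O1 joins two unsaturated arms. On one side O1 is bonded to C5, which is doubly bonded to C3. C3 in turn carries a methoxymethyl group, placed cis to O1 across the double bond. On the other side O1 is bonded to the methylene carbon C8. C8 is attached to C6, and C6 is doubly bonded to the terminal methylene carbon C9. In the product `COC[C@H:3]([CH2:9][CH:6]=[CH2:8])[CH:5]=[O:1]` C3 has become a stereocentre that bears the methoxymethyl group, an aldehyde group built from C5 and O1, and an allyl chain. C3-C9 forms and O1-C8 breaks. C5-O1 rises to a double bond, and so does C8-C6. C3-C5 drops to a single bond, as does C6-C9. The reacting atoms C3, C5, O1, C8, C6 and C9 form a ring of six atoms at the transition state, in a chair shape.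

From the structures alone the forecaster reasoned that the methoxymethyl group would act as a plain alkyl-type substituent with a remote oxygen, so that its effect on the barrier should be small. The barrier was therefore expected to be that of an unactivated shift of this kind. The forecaster thought that the two bond changes would be coupled within a single transition state with no intermediate. It reasoned that the carbon-oxygen bond would have to stretch before the new carbon-carbon bond could develop, so that cleavage should come before bond formation. The forecaster judged that making a carbonyl group from an enol ether should release a moderate amount of energy, and it concluded that the saddle point would lie midway between the two ends.

Two conventions are needed for following the path: the level is B3LYP-D3(BJ)/def2-SVP in the gas phase and the energies are given in electronic energy, unless something else is named; a barrier is counted from the minimum at the reactant end of the path, and by bond order is meant the Wiberg bond order in the IAO basis. The place to look is the pair of atoms O1 and C8 on one side of the ring and the pair C3 and C9 on the other. At the top of the profile, at 39% of the stretch of the path in which the bonds change the electronic energy at B3LYP-D3(BJ)/def2-SVP in the gas phase is 25.7 kcal/mol above the minimum at the reactant end of the path, with C3-C9 at 2.37 Å (bond order 0.30), O1-C8 at 1.92 Å (0.44). The climb to this point is a 25.7 kcal/mol barrier in electronic energy above the minimum at the reactant end of the path at B3LYP-D3(BJ)/def2-SVP in the gas phase. A single-point energy on the same geometries yields a 31.0 kcal/mol barrier in electronic energy above the minimum at the reactant end of the path at ωB97M-V/def2-TZVP//B3LYP-D3(BJ)/def2-SVP in the gas phase. On the height of the climb, the blind forecast of 28.0 kcal/mol for the barrier in electronic energy above the minimum at the reactant end of the path at B3LYP-D3(BJ)/def2-SVP in the gas phase was 2.3 kcal/mol too high. As to where the saddle point stands, the blind forecast that the transition state would be central holds: judged by how far the bond changes have come, the transition state is central.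

Beyond the saddle point the same two contacts remain the things to watch, now on the product side of the profile. There, at 76% of the stretch of the path in which the bonds change the electronic energy at B3LYP-D3(BJ)/def2-SVP in the gas phase is 11.0 kcal/mol above the minimum at the reactant end of the path, with C3-C9 at 1.93 Å (bond order 0.73), O1-C8 at 2.28 Å (0.10). Regarding the sequence of the two bond changes: the blind forecast that O1-C8 would change before C3-C9 along the path has the numbers leaning in its favour: they put O1-C8 ahead, though not by enough on every measure for a firm call. The forecast that the path would run in one stage holds: the path runs in one stage.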